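Notes on a nitrile sulfide meeting an alkene, for later. Structures: `C[C:5]#[N+:9][S-:1].C[C:3](C)=[CH:2]C1CC1>>C[C:5]1=[N:9][S:1][C:3](C)(C)[C@@H:2]1C1CC1`. On the nitrile sulfide, a methyl group sits on C5, N9 next to it carries the formal plus charge, and S1 at the end of the chain carries the formal minus charge. On the alkene, C3 bears two methyl groups, and C2 bears one hydrogen and a cyclopropyl ring. So every reacting carbon has a carbon substituent: C5 one, C2 one, C3 two. On the right, C5 is bonded to C2 and S1 to C3, and the formal charges are gone. The product holds a five-membered ring, and the cyclopropyl ring is still there as a separate ring. The atoms of the new ring are C5, N9, S1, C3 and C2. Two bonds form, C5-C2 and S1-C3. C2-C3 drops to a single bond. C5-N9 is drawn triple on the left and double on the right.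

The step drawn here, read from left to right, is a 1,3-dipolar cycloaddition of a nitrile sulfide to an alkene.

Conventions for everything that comes next: barriers are counted from the complex of the two partners; unless something else is named they are given in electronic energy, in the gas phase, at B3LYP-D3(BJ)/def2-SVP. Also, bond orders are Wiberg bond orders in the IAO basis.

Where does the transition state lie? The transition state comes at 30% of the stretch of the path in which the bonds change. Judged by how far the bond changes have come, the transition state is early. How high is it? The calculation finds a barrier in electronic energy above the complex of the two partners at B3LYP-D3(BJ)/def2-SVP in the gas phase that comes to 15.9 kcal/mol. Beside it stands a barrier in electronic energy above the complex of the two partners at ωB97M-V/def2-TZVP//B3LYP-D3(BJ)/def2-SVP in the gas phase that comes to 19.2 kcal/mol.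

Do C5-C2 and S1-C3 change together or one after the other? Along the path the bonds change in one stage. C5-C2 reaches half of its change at 42% of the stretch of the path in which the bonds change, and S1-C3 reaches half of its change at 49% of that stretch.

Next look at C5 and C2, the pair with the methyl group on one atom and the cyclopropyl ring on the other, and at S1 and C3, the pair with the two methyl groups on carbon. 50% into the stretch of the path in which the bonds change, the electronic energy at B3LYP-D3(BJ)/def2-SVP in the gas phase stands at 10.5 kcal/mol above the complex of the two partners; C5-C2 is 1.95 Å long (bond order 0.61), S1-C3 is 2.66 Å long (0.46).

Back to C5-C2 and S1-C3, the two new bonds of the ring. 99% into that stretch the energy stands at -23.3 kcal/mol; C5-C2 is 1.55 Å long (bond order 0.96), S1-C3 is 2.14 Å long (0.84).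

At 99% of that stretch the path is not yet at its end: the energy there lies 9.8 kcal/mol above the minimum at the product end of the path. In the calculation, the step has a reaction energy of -33.1 kcal/mol in electronic energy between the minima at the two ends of the path at B3LYP-D3(BJ)/def2-SVP in the gas phase. On the same geometries the more reliable ωB97M-V/def2-TZVP gives this step a reaction energy of -42.5 kcal/mol.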